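I start with what the forecaster could see. It had the two drawn structures, the list of bonds that change, the level and the medium. It had no energy, no length and no bond order from the calculation.

The reactant is `N/[N:2]=[C:4](/N)C[CH:9]=[C:6]=O`. The product is `N[N:2]1[C:6](=O)[C@@H:9]2C[C@:4]12N`. I read the bonds off the drawing. C4-C9 forms. N2-C6 forms. C4-N2 drops to a single bond, and C9-C6 drops to a single bond as well. The four reacting atoms N2, C4, C9 and C6 make a ring of four. One methylene group links C4 to C9, so a ring of three closes in the same step and shares an edge with the ring of four.

Now the forecaster's reasoning. The forecaster reasoned that the small fused rings would eat up what two new sigma bonds pay back. It therefore expected a transition state on the product side of the path. The forecaster judged N2 to be a strongly nucleophilic nitrogen, and it judged C6 to be the electrophilic carbon of the ketene. It expected the nitrogen-carbon bond to be the shorter of the two at the saddle point, and it expected the carbon-carbon bond to be still long there. The forecaster thought the short tether would force the two pi systems out of their preferred approach. It expected the barrier to be high for that reason, and it thought the donor nitrogen would take only part of that away.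

I go to the geometry. I take the ring-closing carbon-carbon contact to begin with. The calculation gives a C4-C9 distance of 2.20 Å at the transition state, against a C4-C9 distance of 1.53 Å at the product end of the path. On this length: the blind forecast of 2.15 Å for C4-C9 at the transition state was 0.05 Å too short, which counts as a hit.

Then the nitrogen-carbon contact. The calculation gives an N2-C6 distance of 1.78 Å, and at the other end an N2-C6 distance of 1.41 Å at the product end of the path. On this length: the blind forecast of 1.75 Å for N2-C6 at the transition state was 0.03 Å too short, which counts as a hit.

Lengths are one measure. Bond orders are another, and I fix the convention: the bond orders are of Wiberg's kind, in the IAO basis and the charges are IAO charges, at B3LYP-D3(BJ)/def2-SVP. With that settled, the bond order of N2-C6 at the transition state, 0.53, is larger than that of C4-C9, 0.11. The two old double bonds are also in motion: the calculation gives a C9-C6 bond order of 1.46 at the transition state and a C4-N2 bond order of 1.21.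

How does the molecule move at the saddle point? The calculation gives a single imaginary frequency of 396i cm-1. In that motion N2-C6 makes up 93% of the stretching of the two forming bonds in the imaginary mode. As for the sequence, along the path N2-C6 changes before C4-C9, and the path has a single stage.

How far along is each new bond? By the calculation, N2-C6 has covered 48% of the way to its product bond order at the transition state. For the other one, C4-C9 has covered 12% of the way to its product bond order. As a mean, on average the two forming bonds stand at 30% of their change in bond order. On the position of the saddle point: the blind forecast that the transition state would be late does not hold: the saddle point is early.

Now I need energies, and a convention comes before them. Unless something else is named, an energy here is an electronic energy at M06-2X/def2-TZVP on geometries from B3LYP-D3(BJ)/def2-SVP in the gas phase, and a barrier is counted from the minimum at the reactant end of the path.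

I ask for the end point before the height. The calculation gives a reaction energy of 10.3 kcal/mol in electronic energy between the minima at the two ends of the path at M06-2X/def2-TZVP//B3LYP-D3(BJ)/def2-SVP in the gas phase.

Then the height. I check two other levels on the same geometries. The calculation gives a barrier in electronic energy above the minimum at the reactant end of the path at B3LYP-D3(BJ)/def2-SVP in the gas phase that comes to 35.9 kcal/mol. It also gives a barrier in electronic energy above the minimum at the reactant end of the path at ωB97M-V/def2-TZVP//B3LYP-D3(BJ)/def2-SVP in the gas phase that comes to 34.5 kcal/mol. The value to be judged is a barrier in electronic energy above the minimum at the reactant end of the path at M06-2X/def2-TZVP//B3LYP-D3(BJ)/def2-SVP in the gas phase that comes to 35.4 kcal/mol. On the barrier: the blind forecast of 32.0 kcal/mol for the barrier in electronic energy above the minimum at the reactant end of the path at M06-2X/def2-TZVP//B3LYP-D3(BJ)/def2-SVP in the gas phase was 3.4 kcal/mol too low.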